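How high is the barrier when an aromatic ring swings past its neighbour about the bond joining them? The source of the energies and structures is a neural network potential named OrbMol v2. My notes start from the drawings, where each molecule has a ring-to-ring axis with something sitting on either side of it. The step, each time, is a biaryl-type turn through the plane. I read each drawing the same way: what sits on the axis, then what sits beside it.

First up is case A, `C[c:1]1ccc[cH:7][c:2]1-[n:8]1[c:5]([CH:4]2CCN(c3ccccn3)CC2)nn[c:9]1[CH3:6]`, a triazole joined through N8 to C2 of a benzene ring. The remaining ring nitrogens of the triazole are bonded to each other on the far edge, C4 belongs to a piperidine, and the piperidine nitrogen carries a pyridine. Next to the axis of case A, C1 bears a methyl group, C7 bears a hydrogen, C9 bears a methyl group and C5 bears a branched alkyl carbon. In the flat form of case A C9 lines up with C7, and C5 with C1.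

Case B, `CC(C)c1cc[cH:12][c:15](-[n:11]2[c:10](C)c(C(=O)O)c[c:17]2[CH3:14])[c:16]1F`, has a pyrrole attached through N11 to C15 of a benzene ring. The pyrrole has a carboxylic acid on the ring carbon bonded to C10, and the benzene has an isopropyl group on the ring carbon bonded to C16. Around N11-C15 of case B, C17 bears a methyl group, C10 bears a methyl group, C16 bears a fluorine and C12 bears a hydrogen. Going through the plane brings C17 of case B past C12 and C10 past C16.

Case C, `CCS(=O)(=O)c1ccc(Oc2cc[c:21]([F:25])[c:20](-[c:19]3[c:18]([CH3:24])on[c:22]3C)[cH:23]2)c(-c2cn(C)c(=O)c3cncn23)c1`, has an isoxazole, with C19 bonded to C20 of a benzene ring. The ring oxygen sits on C18 and the ring nitrogen on C22. Further out, an ether oxygen links this benzene to another benzene bearing an ethyl sulfone and an imidazole fused to a methylated pyrazinone. Of the four atoms beside the axis of case C, C22 bears a methyl group, C18 bears a methyl group, C21 bears a fluorine and C23 bears a hydrogen. At the top of the barrier C21 of case C faces C18 and C23 faces C22.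

How do the barriers rank across the set? Barriers count from the starting form, in gas-phase electronic energy.

Case A gives a barrier of 34.0 kcal/mol for case A. One starting conformer of each molecule was followed. The angle between the two ring planes of case A goes from about 85° in the starting form to 6° at the top of the barrier and to about 85° in the final form. C5-C4 of case A turns as well on the way. Where C9 of case A passes C7, the nearest approach is H6···H7 at 1.85 Å. The end minus the start of case A is 0.4 kcal/mol, too little to call one the lower.

The next line of my notes holds a climb of 25.6 kcal/mol to the saddle point for case B. The twist of one ring against the other of case B reads 5° at the top of the barrier, against about 75° in the starting form and about 75° in the final form. On the edge where C17 of case B faces C12, the closest contact at the top of the barrier is H14···H12 at 1.84 Å. End minus start of case B comes to 0.0 kcal/mol, and the two count as level.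

The list closes with a 5.9 kcal/mol barrier for case C. The twist about C20-C19 of case C moves from about 45° through 3° at the top of the barrier to about 50°. On the edge where C21 of case C faces C18, the closest contact at the top of the barrier is F25···H24 at 2.37 Å. The end of case C lies 1.7 kcal/mol above the start.

Ranked by rising barrier: case C, case B, case A. I write that order down beside the flanking atoms listed above, axis by axis. These are different molecules, so a gap in barrier need not come from the axis alone. The ring on the far side of each axis changes from case to case: triazole, pyrrole, isoxazole. The potential mimics ωB97M-V with def2-TZVPD. That gives every value here a common origin, and I keep the atom labels attached to each number. One way over the top was located in each molecule, and more may exist.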